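Start with what can be checked by eye, the structures themselves: `[CH2:7]=[S+:3][O-:6].C[C:2](C)=[CH:5]C(F)F>>C[C:2]1(C)[O:6][S:3][CH2:7][C@H:5]1C(F)F`. On the alkene, C2 carries two methyl groups and no hydrogen, while C5 carries one hydrogen and the difluoromethyl group. On the other partner, C7 is a bare methylene end, S3 stands in the middle with a formal positive charge, and O6 is the terminal atom with a formal negative charge. Which atoms have to meet? The product answers that. C7-C5 forms, joining the methylene end to the carbon with the difluoromethyl group, and O6-C2 forms, joining the oxygen to the carbon with the two methyl groups. C5-C2 drops to a single bond, and so does C7-S3. In the product, C2, O6, S3, C7 and C5 make a five-membered ring.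

The step drawn here, read from left to right, is a 1,3-dipolar cycloaddition of a sulfine (a thiocarbonyl oxide) to an alkene.

The drawing holds no energy, so everything from here on rests on the calculation, and a sceptic wants to know what that rests on in turn. The saddle point and the minima on both sides were optimised at B3LYP-D3(BJ)/def2-SVP, and every other level in this text is a single point on those geometries. This saddle point is the exo one, and in it the reacting atoms form a ring of five atoms. Two things have to be known. How high is the barrier? And how far does that number depend on the level at which the energy is taken?

The level is B3LYP-D3(BJ)/def2-SVP in the gas phase and the energies are given in electronic energy, unless something else is named; a barrier is counted from the separated molecules.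

What does the first of the other levels do to the barrier? Set against B3LYP-D3(BJ)/def2-SVP, PBE0-D3(BJ)/def2-TZVP//B3LYP-D3(BJ)/def2-SVP raises the barrier, counted from the separated molecules, by 8.1 kcal/mol, both in electronic energy in the gas phase. Is that shift peculiar to that one level? A third level on the same geometries puts this to the test. Set against B3LYP-D3(BJ)/def2-SVP, ωB97X-D/6-311+G(d,p)//B3LYP-D3(BJ)/def2-SVP raises the barrier, counted from the separated molecules, by 8.1 kcal/mol, both in electronic energy in the gas phase.

With the shifts known, what are the barriers themselves? With the saddle point and the minima on both sides kept as optimised at B3LYP-D3(BJ)/def2-SVP, the barrier in electronic energy above the separated molecules in the gas phase comes to 6.2 kcal/mol at B3LYP-D3(BJ)/def2-SVP, 14.3 kcal/mol at PBE0-D3(BJ)/def2-TZVP and 14.2 kcal/mol at ωB97X-D/6-311+G(d,p).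

The barrier covers only the way up to the saddle point. What separates the two ends of the step, and does the level touch that number too? The calculation starts from a reaction energy in electronic energy between the separate, relaxed molecules of the two sides at B3LYP-D3(BJ)/def2-SVP in the gas phase that comes to -48.8 kcal/mol. Next comes a reaction energy in electronic energy between the separate, relaxed molecules of the two sides at PBE0-D3(BJ)/def2-TZVP//B3LYP-D3(BJ)/def2-SVP in the gas phase that comes to -37.9 kcal/mol. The remaining level brings a reaction energy in electronic energy between the separate, relaxed molecules of the two sides at ωB97X-D/6-311+G(d,p)//B3LYP-D3(BJ)/def2-SVP in the gas phase that comes to -46.5 kcal/mol. Outside that comparison, ωB97M-V/def2-TZVP, which benchmarks usually find more accurate, gives this step a barrier of 17.1 kcal/mol and a reaction energy of -39.2 kcal/mol on the same geometries.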